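`C[N:7]1C[C:8]1(C)[O:2][CH:9]=O`

A methyl group sits on the ring nitrogen N7 of the aziridine on the left, and the neighbouring ring carbon C8 carries a second methyl group and the oxygen O2 of a formate ester, whose carbon C9 holds one hydrogen and a carbonyl oxygen: `C[N:7]1C[C:8]1(C)[O:2][CH:9]=O>>C[N:7](C[C:8](C)=[O:2])[CH:9]=O`. The class of this step gathers steps that start from one molecule, drawn from two public data sets and recomputed at one level, in each of which, as here, a carbon-nitrogen bond forms, a carbon-nitrogen bond breaks, a carbon-oxygen bond breaks and a carbon-oxygen single bond becomes a double bond. The sorting looks at the changing bonds and at which of them share an atom, at nothing beyond in the molecule; the members hold up to 10 non-hydrogen atoms. The three-membered ring of the reactant is made up of N7, C8 and a methylene carbon. C8 holds no hydrogen: its four bonds go to N7, O2, the methyl group and that methylene carbon. N7 and C9 stand three bonds apart, through C8 and O2. The new bond N7-C9 forms between the ring nitrogen and the formyl carbon. C9-O2 breaks, which parts the formyl group from the ester oxygen. N7-C8 breaks, which opens the aziridine. C8-O2 rises to a double bond. At the saddle point N7, C8, O2 and C9 form a ring of four atoms. In the open-chain product `C[C:8](=[O:2])C[N:7](C)[CH:9]=O`, N7 now bears the formyl group as a formamide nitrogen, and C8 is a ketone carbon with O2 as its oxygen. Measured from the minimum at the reactant end of the path, the two barriers share one level, B3LYP-D3(BJ)/def2-SVP in the gas phase, which also gave geometries and harmonic frequencies; in this class one molecule passes through the saddle point. Vibrations keep half a quantum each even at absolute zero: the zero-point energy; its change on the way to the saddle point goes into the barrier. This step's barrier goes from 31.3 kcal/mol in electronic energy to 30.2 kcal/mol with zero-point energy: by -1.1 kcal/mol. 123 of this class's steps give a median correction of -1.9 kcal/mol; their middle four fifths span -2.9 kcal/mol to -1.2 kcal/mol; the step told here lies over that range. With 1.9 kcal/mol taken off, the electronic barrier met the barrier with zero-point energy within 1.0 kcal/mol in at least four of five counted steps; the same serves for a further step of the class. Checked on this step itself: 29.4 kcal/mol from the rule, 30.2 kcal/mol from the calculation, a distance of 0.8 kcal/mol, inside the margin; the margin is the greater distance from the median to an end of the range, so a step past the end nearer the median may still fall inside it.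

How often such an estimate holds was counted on some computed cases of the class; for further cases it may hold less often.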